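In `C[O:4][C:6](=O)/[C:1](C)=[CH:8]\C>>C[O:4][CH:8](C)[C:1](C)=[C:6]=O`, the bond C8-O4 has to form and the bond C6-O4 has to break. The steps of one class all share one pattern of changing bonds between the same elements; in this step a carbon-oxygen bond forms, a carbon-oxygen bond breaks, a carbon-carbon single bond becomes a double bond and a carbon-carbon double bond becomes a single bond; the members are steps that start from one molecule, taken from two public data sets and computed anew. The class takes in which changing bonds share an atom and leaves out all else in a structure; in size the members go up to 10 non-hydrogen atoms.

What is the starting molecule? It is the methyl ester of an unsaturated acid, with a carbon-carbon double bond directly attached to the carbonyl carbon. C6 is that carbonyl carbon: it carries the carbonyl oxygen, the methoxy oxygen O4 and C1. C1 bears a methyl group and is doubly bonded to C8, and C8 bears a methyl group and one hydrogen.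

Where does the methoxy group go? It passes from C6 to C8, the atom two bonds along the chain. C1-C8 drops to a single bond, and C6-C1 rises to a double bond. At the saddle point the reacting atoms form a ring of four atoms, running C6, O4, C8, C1.

What is the product? It is a ketene: C6 now has double bonds to C1 and to its oxygen, and C8 is a new ether carbon bearing O4 beside its methyl group and hydrogen.

On geometries from B3LYP-D3(BJ)/def2-SVP throughout: electronic energies in the gas phase, with barriers from the minimum at the reactant end of the path. This step's barrier is 67.4 kcal/mol at M06-2X/def2-TZVP and 64.6 kcal/mol at ωB97M-V/def2-TZVP: it moves by -2.8 kcal/mol. The 302 steps of its class computed alike show -3.6 kcal/mol in the median for that change, eight of ten between -4.7 kcal/mol and -2.9 kcal/mol: this step lies over the upper end of that span. The barrier at ωB97M-V/def2-TZVP of a next step computed alike is estimated by its barrier at M06-2X/def2-TZVP with the class's median added, give or take 1.1 kcal/mol: in the class itself that held for eight of ten or more of the steps. Left as it stands, this step's 67.4 kcal/mol at M06-2X/def2-TZVP lies 2.8 kcal/mol from its barrier at ωB97M-V/def2-TZVP; once the median is added the distance is 0.8 kcal/mol (the sum: 63.8 kcal/mol): within the allowance; the allowance is the longer of the span's two sides from the median, so a step beyond the end nearer the median can still lie within the allowance. This step is itself among the 302 steps counted.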